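The step reads `[Au+:1]<-1(<-[C:2](c2c(ncnc2[NH2:4])-c2ccc3c(n[nH]c3c2)N)#[C:5]1C)<-[P:3](C)(C)c1ccccc1>>[Au:1](<-[P:3](C)(c1ccccc1)C)[C:2]1=[C:5](C)[NH2+:4]c2ncnc(-c3ccc4c(n[nH]c4c3)N)c21`. At the far end an amino group sits on the pyrazole ring of an indazole, whose benzene ring bonds to a pyrimidine; that pyrimidine bears the amino group N4 and, on the neighbouring ring carbon, the alkyne C2-C5, with C2 on the ring and a methyl group on C5. In the starting complex Au1 holds dimethylphenylphosphine. Arrows mark atoms through which ligands lend electrons to the metal, and neighbouring carbons with arrows are held side-on as one unit. What happens here is the attack of an ortho heteroatom on an aryl alkyne bound to gold. In the drawing C5-N4 forms while Au1-C5 breaks. This is one step of the cycle, from a complex taken as already formed. The complex carries one positive charge in all, and no counterion was included. Energies and coordinates come from OrbMol v2, which is a neural network potential.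

The forecaster, given the drawing, the kind of step and a note on the starting form and no number, took the cation as a moderate acid, its electron-rich phosphine tempering the hold of gold on the alkyne. It judged that the metal had slipped toward C2 before attack, as C5 with its methyl group carried positive charge better, which pointed attack at C5 and left a sigma-bound vinyl gold on C2. It rated N4 a poor nucleophile, its lone pair spread into an electron-poor diazine ring, and it saw an endo closure that forced the rigid framework to bend at C2 and C5, both of which pushed the barrier up. It expected the localised ammonium at N4, with nothing around to stabilise it, to be only partly repaid by the gold-vinyl bond, the new carbon-nitrogen bond and relieved alkyne strain, and it placed the step modestly uphill. From that uphill step it inferred a fairly late saddle point, with C5-N4 well formed yet still above its final length and Au1-C5 stretched as gold settled onto C2.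

OrbMol v2 was trained to match ωB97M-V/def2-TZVPD. C5-N4 is 2.25 Å at the top and 1.52 Å at the finish. For C5-N4 in the transition state the forecast came to 1.85 Å, 0.40 Å too short. At the outset Au1-C5 is 2.32 Å, at the top 2.85 Å, at the finish 3.11 Å. For Au1-C5 at the transition state the guess stood at 2.80 Å, 0.05 Å too short. At the outset Au1-C2 is 2.33 Å, at the top 2.12 Å, at the finish 2.08 Å. C2-C5 passes from 1.22 Å through 1.26 Å at the top to 1.34 Å. The angle Au1-C2-C5 runs from 74° through 112° at the top to 130°. The measure is gas-phase electronic energy, from the starting form, if nothing else is said; every electronic energy includes a correction from a small network trained on similar steps at ωB97M-V/def2-TZVPD. The step carries a barrier of 20.6 kcal/mol in electronic energy. The barrier belongs to a single starting conformer. For the barrier in electronic energy the forecast was 21.0 kcal/mol, 0.4 kcal/mol too high. The same top carries a barrier of 21.2 kcal/mol in free energy (298 K, one atmosphere, low modes treated after Grimme). The thermal terms come from the uncorrected potential. The step ends 2.4 kcal/mol above its start in electronic energy, leaving 18.2 kcal/mol in electronic energy for the reverse step. On end minus start in electronic energy the forecaster gave 8.0 kcal/mol, which is 5.6 kcal/mol too high. The electronic energies hold no zero-point energy. In free energy at 298 K, end minus start is 6.7 kcal/mol.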